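When one halogen on a diene is traded for another, what happens to the climb to the transition state of its ring closure with an imine? Let us put the bromo member on the board: `Br[C:9]([CH:3]=[CH2:2])=[CH2:7].C/[N:8]=[CH:6]/C1CC1>>C[N:8]1[CH2:7][C:9](Br)=[CH:3][CH2:2][C@H:6]1C1CC1`. The diene `[CH2:2]=[CH:3][C:9](=[CH2:7])Br` meets the imine `C/[N:8]=[CH:6]/C1CC1`. C2-C6 and C7-N8 form in the same step, and a six-membered ring closes. Around that ring the drawn bonds shift as well: C9-C7 and C2-C3 each drop to a single bond, C3-C9 rises to a double bond, and C6-N8 drops to a single bond. The fluoro member has the diene `C=CC(=C)F` and the same imine, and we arrive at `CN1CC(F)=CC[C@H]1C1CC1`.

So the one change is the group on C9. Let us look at where that atom stands. C9 gains no new bond. It sits next to C7, which gains one, and two bonds away from C2, which gains the other. In the product the halogen still stands on C9, now at the end of the ring double bond to C3.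

That leaves us with three questions on the board. What does the change do to the barrier? Which of the new bonds responds to it? And where does the step end?

We begin with the energies, and unless something else is named, an energy here is an electronic energy at ωB97M-V/def2-TZVP on geometries from B3LYP-D3(BJ)/def2-SVP in the gas phase and a barrier is counted from the separated molecules. In the calculation, from the bromo member to the fluoro member the barrier in electronic energy above the separated molecules at ωB97M-V/def2-TZVP//B3LYP-D3(BJ)/def2-SVP in the gas phase goes up by 4.3 kcal/mol, from 23.6 kcal/mol to 27.9 kcal/mol.

Now we go to the transition states, where bond orders are Wiberg bond orders in the IAO basis and charges are IAO charges, at B3LYP-D3(BJ)/def2-SVP. To place them on the path, the transition state is early in both members.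

C7 is the neighbour of C9. The bond to ask about next is C7-N8. Looking across the pair, the two members are about the same in the C7-N8 distance, the charge on C2, the charge on C6 and the charge on N8, all at the transition state.

We turn to the bond at the far end of the diene. Here the optimised structures give a contrast: C2-C6 at the transition state of the fluoro member, 2.59 Å, is shorter than that bond at the transition state of the bromo member, 2.74 Å.

How do the two new bonds stand within each member? At the transition state of the bromo member, C2-C6 is less advanced than C7-N8, and C7-N8 is further along than C2-C6 at the transition state of the fluoro member.

Let us also look at the atom right beside the halogen's carbon. On that atom, the charge on C7 at the transition state of the bromo member, -0.16 e, is more positive than that at the transition state of the fluoro member, -0.19 e.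

That brings us to the third question, the far end of the path. For the finished ring, the reaction energy in electronic energy between the separate, relaxed molecules of the two sides at ωB97M-V/def2-TZVP//B3LYP-D3(BJ)/def2-SVP in the gas phase for the fluoro member, -32.1 kcal/mol, is higher than that for the bromo member, -34.0 kcal/mol.

We can also read the two barriers with the method that supplied the geometries: the barrier in electronic energy above the separated molecules at B3LYP-D3(BJ)/def2-SVP in the gas phase for the fluoro member, 21.1 kcal/mol, is higher than that for the bromo member, 17.0 kcal/mol.

And the barrier against the C2-C6 distance at the transition state?

In this pair the lower barrier in electronic energy above the separated molecules at ωB97M-V/def2-TZVP//B3LYP-D3(BJ)/def2-SVP in the gas phase goes with the longer C2-C6 distance at the transition state.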